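`[F:8][C:5][F:9].CC(C)(c1ccc(F)cc1)[C:2]#[CH:7]>>CC(C)(c1ccc(F)cc1)[C:2]1=[CH:7][C@:5]1([F:8])[F:9]`

`[F:8][C:5][F:9].COc1ccccc1C(C)(C)[C:2]#[CH:7]>>COc1ccccc1C(C)(C)[C:2]1=[CH:7][C@:5]1([F:8])[F:9]`

The two reactions drawn here belong to one class: read from left to right, each is an addition of a singlet carbene to an alkyne (a cyclopropene forms).

The single change between the two: the 4-fluorophenyl member has a fluorine on the aryl ring, para to the ring carbon that carries the side chain, and the 2-methoxyphenyl member has a methoxy group on that ring, ortho to the same carbon. Everything else in the two drawings is identical.

The carbene partner is the same in both: difluorocarbene, with C5 as its carbon, carrying F8 and F9. The other partner is a terminal alkyne. C7 is the end carbon and holds the hydrogen; C2 is the inner carbon. C2 is bonded to a quaternary carbon that bears two methyl groups and the aryl ring.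

In both reactions two bonds form, C5-C7 and C5-C2, both from the carbene carbon. No bond is drawn as breaking. C7-C2 is a triple bond in the alkyne and a double bond in the product.

Where the changed group sits: the aryl ring is attached to the quaternary carbon, so one carbon stands between the ring and C2. The group is on the ring, on no atom that gains a bond and on no neighbour of one.

Each product holds a three-membered ring, a difluorocyclopropene. Its ring atoms are C2, C7 and C5: C5 holds both fluorines, C7 keeps its hydrogen, and C2 keeps the side chain with the aryl ring.

The energies at both levels rest on the geometries optimised at B3LYP-D3(BJ)/def2-SVP; both members' barriers are counted from the separated molecules; no lower barrier is named where the two lie within 1.0 kcal/mol; the kind of energy and the medium stay the same throughout: electronic energy, in the gas phase.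

At B3LYP/def2-SVP one finds a barrier of 10.1 kcal/mol for the 4-fluorophenyl member and of 9.6 kcal/mol for the 2-methoxyphenyl member: the two lie 0.5 kcal/mol apart, too close to call.

At B3LYP-D3(BJ)/def2-SVP, the 4-fluorophenyl member has a barrier of 5.7 kcal/mol and the 2-methoxyphenyl member one of 4.0 kcal/mol, a gap of 1.7 kcal/mol with the 2-methoxyphenyl member as the lower.

The change from B3LYP/def2-SVP to B3LYP-D3(BJ)/def2-SVP moves the 4-fluorophenyl member's barrier by -4.4 kcal/mol and the 2-methoxyphenyl member's by -5.6 kcal/mol; taken as the 2-methoxyphenyl member's barrier less the 4-fluorophenyl member's, the gap is -0.5 kcal/mol at B3LYP/def2-SVP and -1.7 kcal/mol at B3LYP-D3(BJ)/def2-SVP, a move of 1.2 kcal/mol.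

Among 44 counted pairs that 32 reactions of the class form, barriers move by 4.4 kcal/mol in the median, gaps by 0.5 kcal/mol, each taken without its sign; in eight of ten pairs the gap moves by 0.8 kcal/mol at most; 12 of the pairs have a gap that is called at B3LYP/def2-SVP: at B3LYP-D3(BJ)/def2-SVP the order is kept in 10 of these, turned round in none and too close to call in 2; the count holds this pair too.

As for a further pair of this class, the gap at B3LYP-D3(BJ)/def2-SVP is usually found within 0.8 kcal/mol of the gap at B3LYP/def2-SVP; a single barrier is another matter: its median move, 4.4 kcal/mol, is at least twice the gap's, 0.5 kcal/mol; these numbers leave aside how near either level comes to the truth.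

This pair's gap moves by 1.2 kcal/mol, beyond the 0.8 kcal/mol that eight of ten keep; the order of the two is too close to call at B3LYP/def2-SVP and called at B3LYP-D3(BJ)/def2-SVP, with the 2-methoxyphenyl member the lower.

How often such an estimate holds was counted on some computed cases of the class; for further cases it may hold less often.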